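`C[C:9]#[N+:4][C-:3](c1c(F)c(F)c(F)c(F)c1F)[CH:5]=[C:1](C)[CH3:10]>>C/[CH:9]=[N:4]/[C:3](c1c(F)c(F)c(F)c(F)c1F)=[CH:5]\[C:1](C)=[CH2:10]`

`C[C:9]#[N+:4][C-:3](c1ccc(C#N)cc1)[CH:5]=[C:1](C)[CH3:10]>>C/[CH:9]=[N:4]/[C:3](c1ccc(C#N)cc1)=[CH:5]\[C:1](C)=[CH2:10]`

Taken from left to right as drawn, each of the two reactions is a [1,6] shift of hydrogen from a methyl group, cis to the dipole on the far carbon of the vinyl group, to the nitrile carbon of a C-vinyl nitrile ylide, giving a 2-azatriene.

The single change between the two reactions is the group on C3: a pentafluorophenyl ring in the pentafluorophenyl member, a 4-cyanophenyl ring in the 4-cyanophenyl member. The rest of the drawing is common to both members. One account does for the two.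

Left-hand side, the nitrile ylide: C9 carries a methyl group and is triple-bonded to N4, which has the formal plus charge. N4 is joined to C3, which has the formal minus charge. C3 also holds the ring and the vinyl group, whose near carbon C5 is double-bonded to C1. C1 has two methyl groups, and one of them is C10, which holds H10.

Right-hand side, the azatriene: an open neutral chain running C9, N4, C3, C5, C1, C10. H10-C9 is the new bond, and H10-C10 is gone. C10-C1 rises to a double bond, which makes C10 a methylene end. C5-C3 rises to a double bond. C1-C5 drops to a single bond. The triple bond of the dipole is a carbon-nitrogen double bond here, and the formal charges are gone.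

The changed group is bonded to C3 on both sides, and C3 is one end of C5-C3, so the group stands on an atom whose bonds change. From C3 it is two bonds to C9, by way of N4, and three bonds to C10, by way of C5 and C1. In the 4-cyanophenyl member the cyano group stands at the ring position opposite the bond to C3. In the pentafluorophenyl member all five open ring positions carry fluorine.

Structures are not part of the comparison: reactants and products are those optimised at B3LYP-D3(BJ)/def2-SVP for both levels; lower means more negative or less positive, and a lower member is named only where the two differ by more than 1.0 kcal/mol; what is compared throughout is the electronic reaction energy in the gas phase; a reaction energy is, for both members, the difference between the reactant and the product, each at its lowest located minimum, left-hand side subtracted from right-hand side.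

At B3LYP-D3(BJ)/def2-SVP the reaction energy of the pentafluorophenyl member is -18.5 kcal/mol and that of the 4-cyanophenyl member -17.3 kcal/mol: a difference of 1.2 kcal/mol, and the pentafluorophenyl member lies lower.

The pentafluorophenyl member's reaction energy at B3LYP-D3(BJ)/def2-TZVP amounts to -20.4 kcal/mol, the 4-cyanophenyl member's to -18.2 kcal/mol; the two differ by 2.2 kcal/mol, with the pentafluorophenyl member the lower.

Subtracting the pentafluorophenyl member's reaction energy from the 4-cyanophenyl member's gives the energy of a formal exchange: the 4-cyanophenyl member's reaction forwards, the pentafluorophenyl member's backwards.

Between B3LYP-D3(BJ)/def2-SVP and B3LYP-D3(BJ)/def2-TZVP the shifts in reaction energy are -1.9 kcal/mol for the pentafluorophenyl member, -0.9 kcal/mol for the 4-cyanophenyl member; the difference reads +1.2 kcal/mol at B3LYP-D3(BJ)/def2-SVP and +2.2 kcal/mol at B3LYP-D3(BJ)/def2-TZVP and so changes by 1.0 kcal/mol.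

From 113 reactions of this class 123 pairs were formed and counted: this change of level shifts a reaction energy by 0.7 kcal/mol and the difference within a pair by 0.4 kcal/mol, median sizes; in eight pairs out of ten the difference changes by at most 0.7 kcal/mol; ranking is possible at B3LYP-D3(BJ)/def2-SVP for 88 pairs: at B3LYP-D3(BJ)/def2-TZVP the ranking comes out the same in 77, opposite in none, too close to call in 11; the pairs counted for the class include this pair.

If a further pair from the class is to be judged, the difference at B3LYP-D3(BJ)/def2-TZVP can be put equal to the one at B3LYP-D3(BJ)/def2-SVP, a rule that is off by 0.7 kcal/mol or less eight times out of ten; in 77 of the 88 ranked pairs the lower member stays the same; one reaction energy alone shifts by 0.7 kcal/mol in the median, more than the 0.4 kcal/mol of a difference but short of double; the accuracy of either level is not what these counts test.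

In this pair the difference changes by 1.0 kcal/mol, outside the rule's 0.7 kcal/mol; the pentafluorophenyl member stays the lower member, at B3LYP-D3(BJ)/def2-SVP and at B3LYP-D3(BJ)/def2-TZVP.

How often such an estimate holds was counted on some computed cases of the class; for further cases it may hold less often.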